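`Fc1ccc(CNc2ccc([CH:5]=[O:2])nc2)cc1.[FeH2:8]<-1<-2(<-[C-]#[O+])<-[NH:7](CC[P]2(C(C)C)C(C)C)CC[P:4]1(C(C)C)C(C)C`

On both sides of this step Fe8 keeps H8a, N7 and P4, and the pyridine ring keeps its fluorobenzylamino group. An iron dihydride and a pyridine aldehyde make up the step: `Fc1ccc(CNc2ccc([CH:5]=[O:2])nc2)cc1.[FeH2:8]<-1<-2(<-[C-]#[O+])<-[NH:7](CC[P]2(C(C)C)C(C)C)CC[P:4]1(C(C)C)C(C)C>>[FeH+:8]<-1<-2(<-[C-]#[O+])<-[P](C(C)C)(C(C)C)CC[NH:7]2CC[P:4]1(C(C)C)C(C)C.Fc1ccc(CNc2ccc([CH2:5][O-:2])nc2)cc1`. What happens here is the shift of a hydride from a pincer complex of iron to a carbonyl group, as far as the ion pair. By the drawing, C5-H8b forms, and Fe8-H8b breaks. The coordinates and energies were obtained with OrbMol v2, a neural network potential. At the start Fe8 holds carbon monoxide and an amine pincer with two diisopropylphosphino arms. Hydrides H8b and H8a sit on Fe8 as well, and each arm runs from N7 through an ethylene link to a phosphorus atom, P4 being one of the pair. The aldehyde group, C5 with O2, is attached to the pyridine ring next to the ring nitrogen, and a methylene link joins the amino nitrogen to the fluorinated benzene ring. At the start the two molecules lie together as a single complex. In the final form C5 carries the former H8b, O2 carries a negative charge and Fe8 carries a positive charge. All three points were computed with paired spins, as a singlet.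

The forecaster was given the structures, the type of step, the method and a remark on the start, and no number. The forecaster took the two hydrides to weaken each other's hold on the iron, and with the electron-rich phosphine arms this made H8b strongly hydridic and easy to release, a push that carbon monoxide only partly offset. The ring nitrogen was judged to make C5 more electrophilic while the amino donor pushed density back, which left the carbonyl moderately activated and the fluorobenzyl group too remote to matter much. The forecaster judged charge separation in the gas phase to be the main cost. The forecaster reckoned that N7-H7 would repay part of that cost by holding O2 ever more firmly as the alkoxide developed, while the vacant site on the cationic iron attracted the anion. The forecaster therefore expected an outer-sphere, bifunctionally assisted transfer with a modest barrier, counted from a hydrogen-bonded encounter complex. An ion pair seemed likely to lie uphill, which suggested a saddle point somewhat product-leaning, though not extremely so. The partial bond at carbon was thought likely to stay loose and long, as in other hydride transfers from metals to carbonyls.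

OrbMol v2 aims to copy ωB97M-V/def2-TZVPD; a small network trained at that level on similar steps corrected its electronic energies. Zero-point energy is left out of the electronic energies, while a hydrogen moves in this step. Numbers mean gas-phase electronic energy, measured from the first minimum. This step carries a barrier of 4.8 kcal/mol. A single arrangement and conformer of the partners was followed, and a lower one is not ruled out. On the barrier the forecaster named 11.0 kcal/mol, which is 6.2 kcal/mol too high. End minus start comes to -0.7 kcal/mol, and the two count as level. At the top of the barrier C5-H8b is 1.64 Å, and for C5-H8b in the transition structure the guess was 1.62 Å, 0.02 Å too short. Fe8-H8b is 1.65 Å at the top of the barrier, and the guess for Fe8-H8b at the transition state, 1.70 Å, lay 0.05 Å too long. O2···H7 measures 1.81 Å at the top of the barrier, and N7-H7 is 1.03 Å at the top of the barrier. O2-C5 reads 1.25 Å at the top of the barrier, and Fe8-H8a comes to 1.54 Å at the top of the barrier. H7 stays on N7, and at the end it holds O2 in an ion pair, and its own move was not followed. At the end H8b still bridges to Fe8, although the drawing gives no bond. Bond lengths at the start and the end are left out, as too few were checked. The earlier and later steps of the cycle were left out.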